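`C[Si:4](C)(C)[C@H:6]1[CH:7]=[CH:5][CH:3]=[C:1]1[N+](=O)[O-]`

The bond Si4-C7 has to be made and the bond Si4-C6 has to be broken in `C[Si:4](C)(C)[C@H:6]1[CH:7]=[CH:5][CH:3]=[C:1]1[N+](=O)[O-]>>C[Si:4](C)(C)[C@@H:7]1[CH:6]=[C:1]([N+](=O)[O-])[CH:3]=[CH:5]1`. As drawn, from left to right, this step is a [1,5]-sigmatropic shift of a silyl group around a cyclopentadiene ring.

What is the reactant? It is a cyclopentadiene ring of five carbons, read around as C6, C7, C5, C3 and C1, with C1 joined back to C6. C6 is the saturated ring atom: it bears one hydrogen and, through Si4, a trimethylsilyl group, and it is a stereocentre as drawn. Double bonds stand at C7-C5 and C3-C1. C1 bears a nitro group and no hydrogen, while C7, C5 and C3 bear one hydrogen each.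

Which atoms flank the carbon that bears silicon? C7 and C1 are the two ring neighbours of C6. Si4 binds the neighbour that bears a hydrogen, C7, and the neighbour that bears the nitro group, C1, takes no part in a bond to silicon. Si4 keeps its three methyl groups on both sides of the arrow.

What becomes of the double bonds? C7-C5 drops to a single bond, and C3-C1 drops to a single bond. C6-C1 rises to a double bond, and C5-C3 rises to a double bond.

What is new in the product? In `C[Si:4](C)(C)[C@H:7]1[CH:5]=[CH:3][C:1]([N+](=O)[O-])=[CH:6]1` the saturated ring atom and stereocentre is C7, which bears the silyl group and one hydrogen. C6, with its hydrogen, now stands in a double bond to C1, the carbon of the nitro group.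

Geometries from B3LYP-D3(BJ)/def2-SVP; on them electronic energies in the gas phase, barriers from the reactant at its lowest located minimum. +1.0 kcal/mol: by so much this step's barrier moves from M06-2X/def2-TZVP, 10.4 kcal/mol, to ωB97M-V/def2-TZVP, 11.4 kcal/mol. In its class, 212 steps computed alike, the same change comes to +1.0 kcal/mol in the median and to between +0.7 kcal/mol and +1.1 kcal/mol in eight of ten: this step lies inside that span. Add the class's median to a barrier at M06-2X/def2-TZVP: in eight of ten or more of these steps the sum lay within 0.3 kcal/mol of the barrier at ωB97M-V/def2-TZVP; on a next step of the class allow for as much. Tried on this step: 11.4 kcal/mol expected, 11.4 kcal/mol found at ωB97M-V/def2-TZVP: off by 0.0 kcal/mol, inside the allowance.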